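`COC/[CH:2]=[CH:6]/[CH:3]=[CH:1]/COC[CH:8]=[CH2:9]`

The open chain carries a methoxymethyl group on C2. On C1 it carries a methylene linked through an ether oxygen to a second methylene, and that second methylene holds C8. C8 is the inner carbon of a vinyl group whose methylene end is C9. The tether between C1 and C8 thus holds three atoms: methylene, oxygen, methylene. Between C2 and C1 runs a conjugated chain through C6 and C3, with its double bonds at C6-C2 and C1-C3. The reaction as drawn is `COC/[CH:2]=[CH:6]/[CH:3]=[CH:1]/COC[CH:8]=[CH2:9]>>COC[C@H:2]1[CH2:9][C@H:8]2COC[C@H:1]2[CH:3]=[CH:6]1`. As drawn, from left to right, this step is an intramolecular Diels-Alder reaction.

Two bonds form, C1-C8 and C2-C9. C3-C6 rises to a double bond. Each of C1-C3, C6-C2 and C8-C9 drops to a single bond. The drawn product holds a six-membered carbon ring fused to a five-membered ring that contains the oxygen.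

The forecaster reasoned that neither reacting unit carried an activating group, so the barrier should be that of an unactivated reaction. The forecaster reasoned that the short tether would keep C1 and C8 close, so C1-C8 should change before C2-C9. Two sigma bonds gained for two pi bonds lost should make the step clearly exothermic, and the forecaster judged that the transition state would be central. No intermediate was expected, so the path should run in one stage.

Two conventions apply to all that comes next. Unless something else is named, barriers are counted from the minimum at the reactant end of the path and given in electronic energy, in the gas phase, at B3LYP-D3(BJ)/def2-SVP. Bond orders are Wiberg bond orders in the IAO basis.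

The bonds to watch along the path are C1-C8 and C2-C9. For the carbon pairs C1, C8 and C2, C9, once 2% of the stretch of the path in which the bonds change lies behind, the electronic energy at B3LYP-D3(BJ)/def2-SVP in the gas phase has come to 6.9 kcal/mol above the minimum at the reactant end of the path; C1-C8 measures 2.68 Å (bond order 0.05), C2-C9 measures 2.67 Å (0.07).

Where does the transition state lie? The transition state lies at 45% of the stretch of the path in which the bonds change. The saddle point carries a 21.1 kcal/mol barrier above the minimum at the reactant end of the path, in electronic energy at ωB97M-V/def2-TZVP//B3LYP-D3(BJ)/def2-SVP in the gas phase and a 15.7 kcal/mol barrier above the minimum at the reactant end of the path, in electronic energy at B3LYP-D3(BJ)/def2-SVP in the gas phase. On the height of that barrier, the blind forecast of 24.0 kcal/mol for the barrier in electronic energy above the minimum at the reactant end of the path at B3LYP-D3(BJ)/def2-SVP in the gas phase proved 8.3 kcal/mol too high. The blind forecast that the transition state would be central does not hold: early or late is judged here by the bond orders: on average the two forming bonds have come 34% of their way at the transition state (early under 40%, late over 60%), which makes it early; the place on the way, in per cent of the stretch, is a second measure. Regarding the course of the path as a whole, the blind forecast that the path would run in one stage holds: the path runs in one stage. The forecast that C1-C8 would change before C2-C9 along the path has the numbers leaning against it: they put C2-C9 ahead, though not by enough on every measure for a firm call.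

Returning to C1-C8 and C2-C9, once 77% of the stretch of the path in which the bonds change lies behind, the electronic energy at B3LYP-D3(BJ)/def2-SVP in the gas phase has come to 4.1 kcal/mol below the minimum at the reactant end of the path; C1-C8 measures 1.94 Å (bond order 0.77), C2-C9 measures 1.84 Å (0.84). At 77% of that stretch the path is not yet at its end: the energy there lies 36.6 kcal/mol above the minimum at the product end of the path. The calculation puts the step at a reaction energy of -40.7 kcal/mol between the minima at the two ends of the path, in electronic energy at B3LYP-D3(BJ)/def2-SVP in the gas phase.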